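`COC(=O)O[C:1]1=[C:2](OC)[CH2:3][N:9]=[N:4][CH2:6]1>>COC(=O)O[C:1]([C:2](OC)=[CH2:3])=[CH2:6].[N:9]#[N:4]`

`CCC(=O)[C:1]1=[C:2](OC)[CH2:3][N:9]=[N:4][CH2:6]1>>CCC(=O)[C:1]([C:2](OC)=[CH2:3])=[CH2:6].[N:9]#[N:4]`

Read from left to right, both reactions drawn here are of one class: each is a retro-Diels-Alder loss of dinitrogen from a 3,6-dihydropyridazine to a diene.

Common to both reactions is the six-membered ring of the reactant, which runs from C1 through C2, C3, N9, N4 and C6 and back to C1. It holds one double bond between C1 and C2 and another between N9 and N4, C3 and C6 are methylene carbons, and a methoxy group stands on C2. In both reactions C3-N9 and C6-N4 break and the ring opens. No bond forms between atoms that are unbonded in the reactant. As drawn, C3-C2 rises to a double bond, C1-C6 rises to a double bond, C2-C1 drops to a single bond, and N4-N9 rises to a triple bond. The one group that is changed sits on C1: the methoxycarbonyloxy member carries a methoxycarbonyloxy group there, joined through an oxygen atom, and the propanoyl member carries a propanoyl group, joined through its carbonyl carbon. C1 loses no bond to nitrogen; it is bonded to C6, which does. The products in each case are dinitrogen, from N4 and N9, and an open-chain diene with the carbon sequence C3, C2, C1, C6, bearing the methoxy group on C2 and the changed group on C1.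

Both media are asked on one set of geometries, optimised in the gas phase; at 1.0 kcal/mol or less a gap counts as too close to call; for either member a barrier is the height above the reactant at its lowest located minimum; all barriers here are electronic energies from one level, B3LYP-D3(BJ)/def2-SVP.

In the gas phase one finds a barrier of 11.5 kcal/mol for the methoxycarbonyloxy member and of 11.4 kcal/mol for the propanoyl member: the two lie 0.1 kcal/mol apart, too close to call.

In a conductor-like polarizable continuum model of toluene the barrier is 11.5 kcal/mol for the methoxycarbonyloxy member and 13.0 kcal/mol for the propanoyl member: the two lie 1.5 kcal/mol apart, and the methoxycarbonyloxy member has the lower barrier.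

From the gas phase to the conductor-like model of toluene the methoxycarbonyloxy member's barrier moves by 0.0 kcal/mol and the propanoyl member's by +1.6 kcal/mol; with its sign, as the propanoyl member's barrier less the methoxycarbonyloxy member's, the gap reads -0.1 kcal/mol and then +1.5 kcal/mol: a move of 1.6 kcal/mol.

Among 315 counted pairs that 253 reactions of the class form, the same change of medium moves a barrier by 1.1 kcal/mol in the median and a pair's gap by 0.2 kcal/mol, sizes without sign; eight of ten gaps move by 0.4 kcal/mol or less; where the gap is called in the gas phase, in 144 pairs, the order holds in the conductor-like model of toluene in 127, turns in none and is too close to call in 17; this pair is among those counted.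

If a further pair of this class is in question, the gap in the conductor-like model of toluene is estimated as the gap in the gas phase, plus or minus 0.4 kcal/mol in eight cases of ten; the barriers themselves move at least twice as far: 1.1 kcal/mol in the median against 0.2 kcal/mol; these numbers leave aside how near the continuum model comes to the truth.

Here the gap moves by 1.6 kcal/mol and so lies beyond the 0.4 kcal/mol that eight of ten keep; too close to call in the gas phase, the pair's order is called in the conductor-like model of toluene: the methoxycarbonyloxy member has the lower barrier.

How often such an estimate holds was counted on some computed cases of the class; for further cases it may hold less often.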